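`FC(F)(F)/[CH:2]=[CH:3]/[CH:4]=[CH2:6].NC(=O)[CH:9]=[CH2:1]>>NC(=O)[C@H:9]1[C@@H:2](C(F)(F)F)[CH:3]=[CH:4][CH2:6][CH2:1]1`

`O=[N+]([O-])/[CH:2]=[CH:3]/[CH:4]=[CH2:6].NC(=O)[CH:9]=[CH2:1]>>NC(=O)[C@@H:9]1[C@H:2]([N+](=O)[O-])[CH:3]=[CH:4][CH2:6][CH2:1]1`

The two reactions shown share their class: either one, taken from left to right as drawn, is a Diels-Alder reaction.

The single change between the two structures is the group on C2: a trifluoromethyl group in the trifluoromethyl member, a nitro group in the nitro member. On the left-hand side of each reaction stand two molecules. One is a diene, the open chain of C2, C3, C4 and C6, with the changed group on the end carbon C2 and a methylene end at C6. The other is an alkene with a carbamoyl group on C9 and a methylene end at C1. On the right-hand side stands one molecule, with a six-membered carbon ring of C9, C2, C3, C4, C6 and C1. In both members the right-hand side has two new bonds, C6-C1 and C2-C9, that the left-hand side lacks. C3-C2, C6-C4 and C1-C9 each drop to a single bond, and C4-C3 rises to a double bond, the one double bond of the ring. The changed group stands on C2 on both sides, directly on an atom whose bonds change: on the left it is attached to the end carbon of the diene, on the right to a ring carbon bonded to C9 and C3.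

The four reaction energies are electronic energies, computed for the gas phase; either member's reaction energy is a difference between the separate, relaxed molecules of the two sides: right-hand side less left-hand side; the four numbers rest on the structures optimised at B3LYP-D3(BJ)/def2-SVP; a difference of 1.0 kcal/mol or less is too close to call; above that, the lower reaction energy is the more negative or less positive one.

For the reaction energy at M06-2X/def2-TZVP the calculation returns -44.1 kcal/mol for the trifluoromethyl member and -46.1 kcal/mol for the nitro member; the two differ by 2.0 kcal/mol, with the nitro member the lower.

At ωB97M-V/def2-TZVP the trifluoromethyl member shows a reaction energy of -45.7 kcal/mol, the nitro member one of -48.0 kcal/mol; the nitro member's reaction energy is the lower of the two, by 2.3 kcal/mol.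

Subtracting the trifluoromethyl member's reaction energy from the nitro member's gives the energy of a formal exchange: the nitro member's reaction forwards, the trifluoromethyl member's backwards.

On going from M06-2X/def2-TZVP to ωB97M-V/def2-TZVP the reaction energy of the trifluoromethyl member shifts by -1.6 kcal/mol, the one of the nitro member by -1.9 kcal/mol; with its sign, the difference is -2.0 kcal/mol before and -2.3 kcal/mol after the change, 0.3 kcal/mol apart.

In this class, where 3,579 pairs of 3,823 reactions are counted, 0.2 kcal/mol is the median size of a difference's change, 2.6 kcal/mol that of a reaction energy's shift; in eight pairs out of ten the change is 0.4 kcal/mol or less; ranking is possible at M06-2X/def2-TZVP for 2,149 pairs: at ωB97M-V/def2-TZVP the ranking comes out the same in 2,058, opposite in none, too close to call in 91; this pair is part of that count.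

If the pair is a new one of this class, estimate the difference at ωB97M-V/def2-TZVP by the one at M06-2X/def2-TZVP; eight times out of ten the two lie within 0.4 kcal/mol; the lower member stays the lower in 2,058 of 2,149 pairs that can be ranked; for a single reaction energy the median shift is 2.6 kcal/mol, two times the difference's 0.2 kcal/mol or more; whether either level is right in itself, these counts do not say.

In this pair the difference changes by 0.3 kcal/mol, within the rule's 0.4 kcal/mol; at M06-2X/def2-TZVP as at ωB97M-V/def2-TZVP, the lower reaction energy belongs to the nitro member.

How often such an estimate holds was counted on some computed cases of the class; for further cases it may hold less often.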